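In `CS(=O)(=O)[C:4](C)=[CH2:2]` the alkene carbon C4 carries a methyl group and a methylsulfonyl group, and its partner C2 is a bare methylene end. In `[N-:5]=[N+:7]=[O:8]` the chain runs from the terminal nitrogen N5 through N7 to the oxygen O8. The step as drawn is `[N-:5]=[N+:7]=[O:8].CS(=O)(=O)[C:4](C)=[CH2:2]>>CS(=O)(=O)[C@:4]1(C)[N:5]=[N:7][O:8][CH2:2]1`. As drawn, from left to right, this step is a 1,3-dipolar cycloaddition of nitrous oxide to an alkene. Two bonds form, O8-C2 and N5-C4, and they close a ring of five atoms: C4, N5, N7, O8 and C2. C4 becomes a ring carbon that still bears both of its groups, and the oxygen sits on the methylene end.

The forecaster reasoned that nitrous oxide would be a sluggish dipole with a very stable pi system. It reasoned that the linear molecule would have to bend considerably to reach the cyclic geometry. The forecaster expected the sulfonyl group to lower the empty orbital of the alkene and help the terminal nitrogen engage. The forecaster argued that N5 on C4 would fight the natural polarisation of the alkene. It reasoned that the terminal carbon would be the electrophilic end. It expected a carbon bearing both groups to add to the cost in the transition state. The forecaster concluded that the barrier should lie somewhat above that of the parent unsubstituted case. The forecaster reasoned that two strong single bonds would replace two pi bonds and release energy. It expected the weak nitrogen-oxygen single bond of the ring to trim that gain. It expected the quaternary carbon and the lost stabilisation of the dipole to trim it further.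

How high is the step? What follows is electronic energy at ωB97M-V/def2-TZVP on geometries from B3LYP-D3(BJ)/def2-SVP in the gas phase, with each barrier counted from the separated molecules, wherever nothing else is named. The climb to the saddle point comes to a barrier of 29.5 kcal/mol in electronic energy above the separated molecules at ωB97M-V/def2-TZVP//B3LYP-D3(BJ)/def2-SVP in the gas phase. The blind forecast of 29.0 kcal/mol for the barrier in electronic energy above the separated molecules at ωB97M-V/def2-TZVP//B3LYP-D3(BJ)/def2-SVP in the gas phase came out 0.5 kcal/mol too low, which counts as a hit.

The two partners also form a complex, and the count can start from that minimum. From there the calculation gives a barrier of 32.9 kcal/mol in electronic energy above the complex of the two partners at ωB97M-V/def2-TZVP//B3LYP-D3(BJ)/def2-SVP in the gas phase.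

Turning to the method, on the geometries optimised at B3LYP-D3(BJ)/def2-SVP, the saddle point's and those of the minima on both sides, the barrier in electronic energy above the separated molecules in the gas phase comes to 23.5 kcal/mol at B3LYP-D3(BJ)/def2-SVP, 22.0 kcal/mol at B3LYP-D3(BJ)/6-31G(d), 27.3 kcal/mol at PBE0-D3(BJ)/def2-TZVP, 29.4 kcal/mol at ωB97X-D/6-311+G(d,p) and 29.5 kcal/mol at ωB97M-V/def2-TZVP. Set against the method of the geometries, going from B3LYP-D3(BJ)/def2-SVP to B3LYP-D3(BJ)/6-31G(d)//B3LYP-D3(BJ)/def2-SVP, in electronic energy in the gas phase, lowers the barrier, counted from the separated molecules, by 1.5 kcal/mol. Of the remaining changes, going from B3LYP-D3(BJ)/def2-SVP to PBE0-D3(BJ)/def2-TZVP//B3LYP-D3(BJ)/def2-SVP, in electronic energy in the gas phase, raises the barrier, counted from the separated molecules, by 3.8 kcal/mol, and going from B3LYP-D3(BJ)/def2-SVP to ωB97X-D/6-311+G(d,p)//B3LYP-D3(BJ)/def2-SVP, in electronic energy in the gas phase, raises the barrier, counted from the separated molecules, by 5.9 kcal/mol.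

The last change concerns the medium. At B3LYP-D3(BJ)/def2-SVP, in electronic energy, a conductor-like polarizable continuum model of acetonitrile in place of the gas phase raises the barrier, counted from the separated molecules, by 1.7 kcal/mol, and at B3LYP-D3(BJ)/def2-SVP, in electronic energy, the SMD (solvation model based on density) continuum model of acetonitrile in place of the gas phase moves the barrier, counted from the separated molecules, by 0.4 kcal/mol: the two values count as about the same. A second pair of continuum models concerns a different medium: at B3LYP-D3(BJ)/def2-SVP, in electronic energy, a conductor-like polarizable continuum model of toluene in place of the gas phase moves the barrier, counted from the separated molecules, by 0.9 kcal/mol: the two values count as about the same, and at B3LYP-D3(BJ)/def2-SVP, in electronic energy, the SMD (solvation model based on density) continuum model of toluene in place of the gas phase moves the barrier, counted from the separated molecules, by 0.6 kcal/mol: the two values count as about the same.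

The path ends with a -7.1 kcal/mol reaction energy in electronic energy between the minima at the two ends of the path at ωB97M-V/def2-TZVP//B3LYP-D3(BJ)/def2-SVP in the gas phase. The same two minima also carry a -2.6 kcal/mol reaction energy in electronic energy between the minima at the two ends of the path at B3LYP-D3(BJ)/def2-SVP in the gas phase. The separate molecules show a -10.5 kcal/mol reaction energy in electronic energy between the separate, relaxed molecules of the two sides at ωB97M-V/def2-TZVP//B3LYP-D3(BJ)/def2-SVP in the gas phase. The blind forecast of -16.0 kcal/mol for the reaction energy in electronic energy between the separate, relaxed molecules of the two sides at ωB97M-V/def2-TZVP//B3LYP-D3(BJ)/def2-SVP in the gas phase came out 5.5 kcal/mol too low.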